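Which bonds does this step change, and between which atoms? On the left, `O=[C:9]1[CH:8]=[C:2](C(F)(F)F)[CH2:6]1` carries the ketone oxygen on C9 and the trifluoromethyl group on C2, with one hydrogen on C8 and two on C6; on the right stands `O=[C:9]=[CH:8][C:2](C(F)(F)F)=[CH2:6]`. As drawn, from left to right, this step is an electrocyclic ring opening of a cyclobutenone to a vinylketene. The left molecule holds a four-membered ring of carbon atoms. Within it, C9 is bonded to C8 and to C6, and a double bond joins C8 to C2. C9-C6 breaks, and the ring opens to a chain. No pair of atoms unbonded on the left is bonded on the right. C9-C8 rises to a double bond, and C9 stands as the ketene carbon between two double bonds, one to oxygen and one to C8. C2-C6 rises to a double bond, and C6 is the methylene end of the chain. C8-C2 drops to a single bond. On the right, C2 is bonded to C8, to C6 and to the trifluoromethyl group.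

Electronic energies in the gas phase are used throughout; reaction energies are differences between the minima at the two ends of the path; the two levels differ in how the energy is computed, not in the structures: the geometries are those of B3LYP-D3(BJ)/def2-SVP. This step's reaction energy reads -6.1 kcal/mol at M06-2X/def2-TZVP and -3.8 kcal/mol at ωB97M-V/def2-TZVP, a shift of +2.3 kcal/mol. For this class (127 counted steps), shifts run from +2.1 kcal/mol to +3.4 kcal/mol in eight cases of ten, with a median of +2.6 kcal/mol; among those counted, this step lies inside that span. For a further step of this class, its reaction energy at M06-2X/def2-TZVP plus 2.6 kcal/mol stands for the one at ωB97M-V/def2-TZVP, usually to within 0.8 kcal/mol (how far that span reaches from its median); the margin is on the shift between the two levels alone, not on how accurate either level is. On this step: -6.1 kcal/mol plus 2.6 kcal/mol gives -3.5 kcal/mol; at ωB97M-V/def2-TZVP the calculation gives -3.8 kcal/mol; the two values lie 0.3 kcal/mol apart, inside the margin.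

How often such an estimate holds was counted on some computed cases of the class; for further cases it may hold less often.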